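`C[C:4]#[N+:6][N-:5]c1ccc(C#N)cc1.FC(F)(F)[N:3]=[CH2:2]`

What happens to this ring closure when the cyano group on the aryl ring is replaced by a fluoro group?

Start with what stays the same in both reactions. The molecule `[CH2:2]=[N:3]C(F)(F)F` is identical in both, with its trifluoromethyl group on N3 and its methylene end at C2. In the other molecule, the chain of C4, N6 and N5 is identical too, with a methyl group on C4 and the aryl ring on N5. The cyano member runs like this: `C[C:4]#[N+:6][N-:5]c1ccc(C#N)cc1.FC(F)(F)[N:3]=[CH2:2]>>C[C:4]1=[N:6][N:5](c2ccc(C#N)cc2)[CH2:2][N:3]1C(F)(F)F`. Two bonds form, C4-N3 and N5-C2, and a five-membered ring closes, while N3-C2 drops to a single bond and C4-N6 drops from a triple to a double bond.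

The one change is on the aryl ring. The molecule `C[C:4]#[N+:6][N-:5]c1ccc(C#N)cc1` carries its cyano group on the ring carbon across from the one bonded to N5, and `CC#[N+][N-]c1ccc(F)cc1` carries fluorine at that same carbon. The changed group stands on no atom that gains a bond, and next to none: it lies out beyond the ring.

Three questions are open. Does the barrier move? How far has each new bond come at the transition state? Where does the step end?

As for the energies, the setting, unless another is named: electronic energy, ωB97M-V/def2-TZVP//B3LYP-D3(BJ)/def2-SVP, the gas phase, with a barrier measured from the separated molecules. Now the barrier itself: from the cyano member to the fluoro member the barrier in electronic energy above the separated molecules at ωB97M-V/def2-TZVP//B3LYP-D3(BJ)/def2-SVP in the gas phase goes down by 1.3 kcal/mol, from -2.4 kcal/mol to -3.7 kcal/mol.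

Turn to the transition states. The group stands beyond N5, and the bond to ask about is N5-C2, formed at that nitrogen. Then comes C4-N3, at the other end of the chain. How far has each of them changed, and how evenly? The bond orders are of Wiberg's kind, in the IAO basis, at B3LYP-D3(BJ)/def2-SVP. In the calculation, the transition state is early in both members. Bond by bond, the two members are about the same in the mean share of their change in bond order that the two forming bonds have made, the share of its change in bond order that C4-N3 has made, the share of its change in bond order that N5-C2 has made and the synchronicity, all at the transition state.

Where does the step end? Once the ring is closed, the reaction energy in electronic energy between the separate, relaxed molecules of the two sides at ωB97M-V/def2-TZVP//B3LYP-D3(BJ)/def2-SVP in the gas phase for the cyano member, -65.2 kcal/mol, and that for the fluoro member, -65.7 kcal/mol, are about the same.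

Back to the barrier for one last look: the barrier in electronic energy above the separated molecules at B3LYP-D3(BJ)/def2-SVP in the gas phase for the cyano member, -5.3 kcal/mol, and that for the fluoro member, -6.2 kcal/mol, are about the same.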